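Which bonds change in the step `C[C:8](=[CH2:4])[N-:1][N+:3]#[C:2]C#N>>C[C:8]1=[N:1][N:3]=[C:2](C#N)[CH2:4]1`, and what does the calculation give for it? A cyano group sits on C2, a methyl group sits on C8, and C4 is a methylene end. As drawn, from left to right, this step is a 1,5-electrocyclisation of an N-vinyl nitrile imine. The reactant is an open chain: C4 is double-bonded to C8, C8 is single-bonded to N1, which carries the negative charge, and N3, next to N1, carries the positive charge and is triple-bonded to C2. The product is a neutral five-membered ring of C8, N1, N3, C2 and C4, with the two nitrogens side by side. C2-C4 is the new bond, and it closes the ring. No bond breaks as drawn. C8-C4 drops to a single bond. N1-C8 rises to a double bond. C2-N3 drops to a double bond. The two levels differ in how the energy is computed, not in the structures: the geometries are those of B3LYP-D3(BJ)/def2-SVP; by reaction energy is meant the difference between the reactant and the product, each at its lowest located minimum; the energies are electronic, in the gas phase. The reaction energy of this step is -38.3 kcal/mol at B3LYP-D3(BJ)/def2-SVP, -54.3 kcal/mol at ωB97M-V/def2-TZVP; that is a shift of -16.0 kcal/mol. Among the 133 steps counted for this class, the median shift is -11.2 kcal/mol, with eight of ten between -12.4 kcal/mol and -10.3 kcal/mol; this step is among those counted and lies under that span. Given a further step of the class, its reaction energy at B3LYP-D3(BJ)/def2-SVP less 11.2 kcal/mol stands for the one at ωB97M-V/def2-TZVP, with a margin of 1.2 kcal/mol, that span's farthest reach from its median; it is the shift's spread that the margin measures: how near either level comes to the true value is another matter. This step by the rule: -38.3 kcal/mol less 11.2 kcal/mol comes to -49.5 kcal/mol, against -54.3 kcal/mol at ωB97M-V/def2-TZVP; the two values lie 4.8 kcal/mol apart, outside the margin.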